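The carbodiimide `CC[N:6]=[C:7]=NC` has an ethyl group on N6 and a methyl group on the other nitrogen, and C7 stands between the two nitrogens with a double bond to each. The acid `C[C:2](=[O:4])[OH:8]` has a methyl group on C2, with O4 doubly bonded to C2 and O8 singly bonded to it, and H8 sits on O8. The step as drawn is `CC[N:6]=[C:7]=NC.C[C:2](=[O:4])[OH:8]>>CC[NH:6]/[C:7](=N/C)[O:4][C:2](C)=[O:8]`. As drawn, from left to right, this step is an addition of a carboxylic acid to a carbodiimide over a ring of six, giving the O-acylisourea.

In the product O4 links C7 to C2, N6 carries the former H8 next to its ethyl group, and the other nitrogen keeps its double bond to C7. So N6-H8 and C7-O4 form, and O8-H8 breaks. O4-C2 drops to a single bond, C2-O8 rises to a double bond, and N6-C7 drops to a single bond.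

How would the step run, judged from the structures alone? The forecaster reasoned that the attack of O4 on C7 and the transfer of H8 would share a single arrangement, so it expected one stage. It argued that both nitrogens should draw electron density from C7 and make that carbon strongly electrophilic. It expected C7-O4 to change before O8-H8. The forecaster pictured charge gathering on N6, and H8 would complete its move from O8 only then. It expected an awkward angle for the proton transfer to keep the barrier above that of a mere rearrangement within the complex. The forecaster reasoned that the reaction would release energy overall, so the transition state should be central.

The path comes next, from the reactant end. To put energies on it, barriers are counted from the complex of the two partners; unless something else is named they are given in electronic energy, in the gas phase, at B3LYP-D3(BJ)/def2-SVP. By bond order is meant the Wiberg bond order in the IAO basis, by charge the IAO charge. Take H8 between O8 and N6: at 24% of the stretch of the path in which the bonds change the electronic energy at B3LYP-D3(BJ)/def2-SVP in the gas phase is 10.4 kcal/mol above the complex of the two partners, with N6-H8 at 1.50 Å (bond order 0.24), C7-O4 at 2.23 Å (0.09), O8-H8 at 1.04 Å (0.61).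

Where does the transition state lie? The transition state lies at 38% of the stretch of the path in which the bonds change. The blind forecast that the transition state would be central holds: judged by how far the bond changes have come at the transition state, 49% on average (under 40% early, over 60% late), the transition state is central; the per cent of the stretch says where it lies on the way, which is another measure.

How high is that transition state? In the calculation the climb is a barrier of 17.2 kcal/mol in electronic energy above the complex of the two partners at ωB97M-V/def2-TZVP//B3LYP-D3(BJ)/def2-SVP in the gas phase. The path's own figure is a barrier of 15.6 kcal/mol in electronic energy above the complex of the two partners at B3LYP-D3(BJ)/def2-SVP in the gas phase. The blind forecast of 25.0 kcal/mol for the barrier in electronic energy above the complex of the two partners at B3LYP-D3(BJ)/def2-SVP in the gas phase was 9.4 kcal/mol too high.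

Do the bonds change together or one after the other? The blind forecast that the path would run in one stage holds: along the path the bonds change in one stage. The forecast that C7-O4 would change before O8-H8 along the path does not hold: along the path C7-O4 lags behind O8-H8. Placed on the stretch, O8-H8 is half changed at 35% of the stretch of the path in which the bonds change, and C7-O4 is half changed at 57% of that stretch.

And N6-H8, the other end of the transfer? Along the path O8-H8 and N6-H8 change together.

Turn now to C7-O4 and O8-H8: at 75% of the stretch of the path in which the bonds change the electronic energy at B3LYP-D3(BJ)/def2-SVP in the gas phase is 6.9 kcal/mol above the complex of the two partners, with N6-H8 at 1.03 Å (bond order 0.77), C7-O4 at 1.64 Å (0.67), O8-H8 at 1.65 Å (0.11).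

The point at 75% of that stretch is not the path's end: its energy stands 13.0 kcal/mol above the minimum at the product end of the path. The calculation gives a reaction energy in electronic energy between the minima at the two ends of the path at B3LYP-D3(BJ)/def2-SVP in the gas phase that comes to -6.1 kcal/mol.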